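The bonds to be made and broken are read from the labelled reaction `C[CH:9](C)[S:1][S@@:3](C)=[O:5]>>C[C:9](C)=[S:1].C[S:3][OH:5]`. As drawn, from left to right, this step is a syn elimination of a thiosulfinate over five centres, giving a thiocarbonyl compound and a sulfenic acid. H9-O5 is the one new bond, and H9-C9 and S1-S3 break. In the reactant, S1 joins C9 of an isopropyl group to S3, and C9 bears two methyl groups, H9 and S1. S3 carries a methyl group and the doubly bonded O5, and it is drawn as a stereocentre of defined configuration. H9 passes from C9 to O5. C9-S1 rises to a double bond, which gives the thiocarbonyl compound. S3-O5 drops to a single bond, which gives methanesulfenic acid, with a hydroxyl group and a methyl group on S3, now no stereocentre. At the saddle point, the reacting atoms C9, S1, S3, O5 and H9 form a ring of five atoms. The level is B3LYP-D3(BJ)/def2-SVP throughout, and the kind of energy is electronic; the zero of every barrier is the reactant at its lowest located minimum; no structure was relaxed in a solvent model: each such model acts on the gas-phase geometries as they are. This step's barrier stands at 16.3 kcal/mol in the gas phase and at 18.5 kcal/mol in a conductor-like polarizable continuum model of acetonitrile, and the shift is +2.2 kcal/mol. Looking at all 89 counted steps of this class, the median shift of the barrier is +0.9 kcal/mol; eight of ten lie between +0.1 kcal/mol and +1.5 kcal/mol; this step is one of the counted; it lies above that span. For a further step that belongs to this class, to get the barrier in the conductor-like model of acetonitrile, add 0.9 kcal/mol to the one in the gas phase, the margin being 0.8 kcal/mol, the farthest that the span runs from its median; the margin takes up the spread of the shift: how near a continuum model comes to a real solvent is another matter; the margin of this class is larger than half of its median shift (0.8 kcal/mol against 0.9 kcal/mol): in eight of ten counted steps the barrier shifts the same way, by +0.1 kcal/mol at one end and +1.5 kcal/mol at the other. Taking this step as the case, 16.3 kcal/mol plus 0.9 kcal/mol is 17.2 kcal/mol; the calculation in the conductor-like model of acetonitrile gives 18.5 kcal/mol; the gap, 1.3 kcal/mol, lies outside the margin; the barrier in the gas phase, left as it is, lies 2.2 kcal/mol from the value computed in the conductor-like model of acetonitrile. Oxidised sulfur needs a larger basis than def2-SVP. B3LYP-D3(BJ)/def2-SVP puts this step's gas-phase barrier too low: on the same geometries ωB97M-V/def2-TZVP gives 29.3 kcal/mol.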